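All the forecaster had was the drawing, the bonds that change, the level and the medium. It saw no number from the calculation, so its picture of the saddle point had to come from the structures alone, the way a chemist sizes up a new reaction at the board. The step on the page is `COC(=O)[c:3]1o[cH:2][cH:6][cH:5]1.COC(OC)[CH:4]=[O:9]>>COC(=O)[C@@:3]12O[C@@H:2]([CH:6]=[CH:5]1)[C@H:4](C(OC)OC)[O:9]2`. The step drawn here, read from left to right, is a hetero-Diels-Alder reaction of a diene with a heterodienophile. Partner A is `COC(=O)[c:3]1[cH:5][cH:6][cH:2]o1`, which bears C2, C3, C5 and C6, and partner B is `COC([CH:4]=[O:9])OC`, which bears C4 and O9.

Start with what the drawing shows. The ring of partner A has five atoms, with the ester group on C3 and a plain hydrogen on C2. Partner B offers its aldehyde, with C4 as the carbon and O9 as the oxygen, and it also bears a dimethoxymethyl group on C4. Two bonds form, C2-C4 and C3-O9. C6-C5 rises to a double bond in the product, and C2-C6, C5-C3 and C4-O9 drop to single bonds. C3 ends up bonded to two oxygens.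

The forecaster reasoned from the polarity of the two partners. It reasoned that C4 would be the electrophilic end of the carbonyl and that C2 would be the more nucleophilic end of the diene. It expected C2-C4 to be the closer of the two contacts at the transition state. The ester group should make C3 less nucleophilic. O9 was thought to be a poor partner until charge had shifted. The forecaster expected C3-O9 to stay noticeably longer for those reasons.

Then there is the climb. The forecaster argued that the ring of partner A would have to give up its special stabilisation. It reasoned that the ester group should lower the reactivity of that ring toward the aldehyde. The forecaster judged that the dimethoxymethyl group would give the aldehyde only a mild inductive pull, and it reasoned that no catalyst would help. The gas phase would offer no polar help to any separation of charge. The forecaster expected all of this to push the barrier up. It concluded that the transition state would be central in geometry.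

Now the calculation, beginning with the geometry. The saddle point has a single imaginary frequency of 452i cm-1. The path has a single stage. The optimised structure has C2-C4 measuring 1.81 Å at the transition state. The forecast of 2.05 Å for C2-C4 proved 0.24 Å too long. At the other contact the structure has C3-O9 measuring 2.03 Å. The forecast of 2.45 Å for C3-O9 proved 0.42 Å too long. For comparison, take C2-C4 measuring 1.56 Å at the product end of the path and C3-O9 measuring 1.45 Å.

Distances are one measure of progress, and bond orders are another. Charges are IAO charges and bond orders are Wiberg bond orders in the IAO basis, at B3LYP-D3(BJ)/def2-SVP. The two new links carry a bond order of 0.63 for C2-C4 at the transition state and a bond order of 0.35 for C3-O9. Inside the ring of partner A the calculation has a bond order of 1.64 for C6-C5, a bond order of 1.17 for C2-C6 and a bond order of 1.21 for C5-C3. The carbonyl of partner B stands at a bond order of 1.31 for C4-O9. C2-C4 stands at 67% of its change in bond order, and C3-O9 stands at 39% of its change in bond order. The two forming bonds have made 53% of their change in bond order on average. C2-C4 is further along than C3-O9 at the transition state. The blind forecast that the transition state would be central holds: this is a central transition state.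

Charge also moves between the molecules. Partner A has given up 0.30 e of charge at the transition state, and partner B has taken up 0.30 e of charge at the transition state. The oxygen of the carbonyl shows -0.37 e on O9 at the reactant end of the path and -0.49 e on O9 at the transition state.

Energy is the last question. Energies are given in electronic energy at ωB97M-V/def2-TZVP//B3LYP-D3(BJ)/def2-SVP in the gas phase and a barrier is counted from the separated molecules, unless something else is named. Across the whole step the calculation arrives at a reaction energy of 1.4 kcal/mol at ωB97M-V/def2-TZVP//B3LYP-D3(BJ)/def2-SVP in the gas phase, in electronic energy, between the separate, relaxed molecules of the two sides. The climb to the saddle point comes next. The barrier in electronic energy above the separated molecules in the gas phase, always with the saddle point and the minima on both sides as optimised at B3LYP-D3(BJ)/def2-SVP, comes to 21.8 kcal/mol at B3LYP-D3(BJ)/def2-SVP, 25.8 kcal/mol at B3LYP-D3(BJ)/def2-TZVP, 24.6 kcal/mol at ωB97X-D/6-311+G(d,p), 22.9 kcal/mol at ωB97X-D/def2-SVP and 22.8 kcal/mol at ωB97M-V/def2-TZVP. The blind forecast of 32.0 kcal/mol for the barrier in electronic energy above the separated molecules at ωB97M-V/def2-TZVP//B3LYP-D3(BJ)/def2-SVP in the gas phase proved 9.2 kcal/mol too high.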